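Which groups sit on or next to the reacting atoms? You can read them straight off the drawing: `CC[N:5]=[N+:4]=[N-:7].c1cc(C[C:3]#[CH:8])co1>>CC[n:5]1[n:4][n:7][c:3](Cc2ccoc2)[cH:8]1`. The step drawn here, read from left to right, is a 1,3-dipolar cycloaddition of an azide to an alkyne. Start with the azide, `CC[N:5]=[N+:4]=[N-:7]`. Its chain of three nitrogens runs N5, N4, N7; an ethyl group sits on N5, N4 carries the formal positive charge and N7, at the free end, the formal negative charge. Now the alkyne, `[CH:8]#[C:3]Cc1ccoc1`. What sits on each end of its triple bond? C8 carries one hydrogen, and C3 carries a methylene group that links it to a furan ring, at a ring carbon with no bond to the oxygen. Which bonds form? Two: N5-C8 joins the nitrogen bearing the ethyl group to the carbon bearing the hydrogen, and N7-C3 joins the free end of the azide to the carbon bearing the methylene group. You arrive at `CC[n:5]1[cH:8][c:3](Cc2ccoc2)[n:7][n:4]1`, a triazole whose five ring atoms are N5, N4, N7, C3 and C8. C8-C3, triple in the alkyne, is a ring bond of this product, and C8, with its hydrogen, stands between the two substituted ring atoms N5 and C3.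

Barriers are heights above the separated molecules; no structure was relaxed in a solvent model: each such model acts on the gas-phase geometries as they are; every barrier here is an electronic energy at B3LYP-D3(BJ)/def2-SVP. This step has a barrier of 13.8 kcal/mol in the gas phase and one of 15.0 kcal/mol in a conductor-like polarizable continuum model of toluene: a change of +1.2 kcal/mol. Taking the 486 counted steps of the class together, the median of the shifts is +1.1 kcal/mol, and +0.6 kcal/mol to +1.7 kcal/mol is the span of eight in ten; this step is one of the counted; it lies within that span. As for a further step of this class, add 1.1 kcal/mol to its barrier in the gas phase to estimate the one in the conductor-like model of toluene; the margin on that is 0.6 kcal/mol, the span's greatest distance from the median; the margin is on the shift alone, not on how true the continuum model is; more than half of the median shift is margin here (0.6 kcal/mol of 1.1 kcal/mol): the direction carries to a further step, the size much less so. Taking this step as the case, 13.8 kcal/mol plus 1.1 kcal/mol is 14.9 kcal/mol; in the conductor-like model of toluene the calculation finds 15.0 kcal/mol; the two lie 0.1 kcal/mol apart, inside the margin; the barrier in the gas phase, left as it is, lies 1.2 kcal/mol from the value computed in the conductor-like model of toluene.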